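In `C[N-:6][N+:7]#[C:9]c1ccc(F)cc1.FC(F)(F)OC[C:1]#[CH:8]>>C[n:6]1[n:7][c:9](-c2ccc(F)cc2)[cH:8][c:1]1COC(F)(F)F` two bonds have to be made, C9-C8 and N6-C1, and no bond breaks outright, while the triple bonds C9-N7 and C8-C1 lose their triple-bond character. One partner is a chain of three heavy atoms, N6, N7 and C9, with a formal minus charge on N6 and a formal plus charge on N7. N6 bears a methyl group. C9, at the other end of the chain, bears a benzene ring with a fluorine para to it. The other partner is an ether with a carbon-carbon triple bond at its end. C8 is the end carbon of that triple bond and bears a single hydrogen. C1 is the inner carbon and bears a methylene group, whose oxygen carries a trifluoromethyl group. The product holds a new five-membered ring with two nitrogens side by side. The formal charges on N6 and N7 are gone. N6 now bears C1 beside its methyl group, and C9 now bears C8 beside its fluorinated ring. For this reaction's class there is a card (a summary in numbers, counted over reactions of one class), made from 31 reactions that we computed ourselves; as drawn, each is a 1,3-dipolar cycloaddition of a nitrile imine to an alkyne; they all pair a nitrile imine with a terminal alkyne; of each the card counts the path that bonds the substituted carbon of the alkyne to the nitrogen end of the dipole; their size: 17 to 23 non-hydrogen atoms in all. The level is ωB97M-V/def2-TZVP//B3LYP-D3(BJ)/def2-SVP in the gas phase, the energies are electronic, and a barrier counts from the separated molecules. The card's median barrier is 3.2 kcal/mol, and eight of ten of its barriers lie between 1.7 kcal/mol and 7.0 kcal/mol. With each member left out in turn, the median of the others misses its barrier by 2.1 kcal/mol on the mean and comes within two kcal/mol for 55% of them. For this reaction, left out of the count, the card says 3.2 kcal/mol. Computed for this reaction itself, the barrier is 5.1 kcal/mol. This reaction's barrier falls inside the span of eight of ten of the card's barriers. The estimate is 1.9 kcal/mol too low; this miss is about as large as the card's mean error, 2.1 kcal/mol. At the saddle point, for C9-C8 eight of ten of the card's reactions have 2.26 Å to 2.34 Å, the card estimates 2.30 Å, and the calculation gives 2.31 Å; for N6-C1 eight of ten of the card's reactions have 2.55 Å to 2.81 Å, the card estimates 2.68 Å, and the calculation gives 2.52 Å.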